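`FC(F)(F)[C:1]#[CH:3].Cl[B:5](Cl)[Cl:9]>>FC(F)(F)/[C:1](=[CH:3]/[B:5](Cl)Cl)[Cl:9]`

`C[C:1]#[CH:3].Cl[B:5](Cl)[Cl:9]>>C/[C:1](=[CH:3]/[B:5](Cl)Cl)[Cl:9]`

The two reactions shown share their class: either one, taken from left to right as drawn, is a haloboration of an alkyne, boron and the halogen adding to one side over four centres.

One group is the single change between the two reactions: C1 carries the trifluoromethyl group in the trifluoromethyl member and the methyl group in the methyl member. The left-hand side of each reaction has two separate molecules. One is a terminal alkyne, with C1 triple-bonded to C3 and a hydrogen on C3. The other is a boron atom, B5, bearing three chlorines, Cl9 among them. The right-hand side of each reaction is a single molecule, an alkene: C1 and C3 are joined by a double bond, C1 bears Cl9, C3 bears B5, and B5 bears two chlorines. Both members share the same bond changes. The right-hand side has two bonds that the left-hand side lacks, C3-B5 and C1-Cl9, and B5-Cl9 is gone. C3-C1 is drawn triple on the left-hand side and double on the right-hand side. The varied group sits on C1 on both sides, directly on an atom whose bonds change, and next to C3. On the right-hand side it shares C1 with Cl9, and B5 is further off, attached to C3.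

The four reaction energies are computed at B3LYP-D3(BJ)/def2-SVP for the gas phase; a difference of 1.0 kcal/mol or less is too close to call; above that, the lower reaction energy is the more negative or less positive one; for both members the reaction energy is taken between the separate, relaxed molecules of the two sides, right-hand side less left-hand side; the same structures, optimised at B3LYP-D3(BJ)/def2-SVP, are used for both kinds of energy, and the harmonic frequencies come from that level; free energy is meant at 298.15 K, with each molecule as an ideal gas at 1 atm; a product that is one molecule has less free motion than the two reactants had, and only the free energy counts that loss of entropy.

Taken in electronic energy, the reaction energy is -25.0 kcal/mol in the trifluoromethyl member's case and -22.7 kcal/mol in the methyl member's; the two differ by 2.3 kcal/mol, with the trifluoromethyl member the lower.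

In free energy the reaction energy of the trifluoromethyl member is -12.3 kcal/mol and that of the methyl member -9.9 kcal/mol; the two differ by 2.4 kcal/mol, with the trifluoromethyl member the lower.

Run the methyl member's reaction forwards and the trifluoromethyl member's backwards, on paper: the energy of that exchange is the methyl member's reaction energy less the trifluoromethyl member's.

From electronic energy to free energy, +12.7 kcal/mol is the shift of the trifluoromethyl member's reaction energy and +12.8 kcal/mol that of the methyl member's; the difference was +2.3 kcal/mol and becomes +2.4 kcal/mol: a change of 0.1 kcal/mol.

For this class the count runs over 52 pairs, which draw on 61 reactions: the median sizes are 14.0 kcal/mol for the shift of a reaction energy and 0.4 kcal/mol for the change of a difference; in eight pairs out of ten the change stays at 0.8 kcal/mol or less; a lower member can be named in electronic energy in 28 pairs: in free energy the same member is lower in 25, the other in none, and the call is too close in 3; this pair was itself counted for the class.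

For one more pair from the class, carry the difference in electronic energy over unchanged; eight times out of ten the difference in free energy lies within 0.8 kcal/mol of that; the lower member stays the lower in 25 of 28 pairs that can be ranked; a difference changes by 0.4 kcal/mol in the median, a reaction energy on its own shifts by 14.0 kcal/mol: at least twice as much; the accuracy of the harmonic treatment is not what these counts test.

This pair's own difference changes by 0.1 kcal/mol between the two settings, within the rule's 0.8 kcal/mol; and the trifluoromethyl member keeps the lower reaction energy from electronic energy to free energy.

How often such an estimate holds was counted on some computed cases of the class; for further cases it may hold less often.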